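In `[H]/[N:5]=[CH:4]/[CH:7]1C(=C)N[C:2]1=C>>C=C1N[C:2](=C)[NH:5][CH:4]=[CH:7]1`, the bond N5-C2 has to be made and the bond C2-C7 has to be broken. A carbon-nitrogen bond forms, a carbon-carbon bond breaks, a carbon-carbon single bond becomes a double bond and a carbon-nitrogen double bond becomes a single bond: this step and the other members of its class, steps that start from one molecule, taken from a public data set and computed anew, share this pattern of bonds. In the steps of one class the same bonds change and the same ones share an atom; the members have at most 10 non-hydrogen atoms. The reactant is an azetidine: a four-membered ring of C2, C7, a second carbon and a nitrogen bearing hydrogen. C2 and the second carbon, the two ring neighbours of that nitrogen, each carry an exocyclic methylene group. C7, the ring carbon between them, bears one hydrogen and a side chain, in which C4 bears one hydrogen and a double bond to N5, and N5 bears one hydrogen. N5-C2 closes between the end of the side chain and the ring, and C2-C7 is lost, which opens the azetidine. C4-C7 rises to a double bond and N5-C4 drops to a single bond. At the saddle point, the reacting atoms C2, C7, C4 and N5 form a ring of four atoms. The product has a new six-membered ring holding two nitrogens. In it C2 stands between N5 and the former azetidine nitrogen and bears its methylene group, N5 bears C2, C4 and its hydrogen, and C4 and C7 each bear one hydrogen on the new double bond. The two barriers told here count from the minimum at the reactant end of the path; in this class one molecule passes through the saddle point; all at B3LYP-D3(BJ)/def2-SVP in the gas phase, the geometries and harmonic frequencies too. At absolute zero the vibrations still hold energy, the zero-point energy; its change up to the saddle point corrects the electronic barrier. This step's barrier: 56.6 kcal/mol in electronic energy, 54.6 kcal/mol with zero-point energy; the correction is -2.0 kcal/mol. Over 281 counted steps of the class: a median correction of -2.1 kcal/mol, -3.2 kcal/mol to -1.4 kcal/mol for four in five; this step's correction lies inside that range. The rule to carry over: electronic barrier less 2.1 kcal/mol gives the barrier with zero-point energy, within 1.1 kcal/mol for at least four in five counted steps. For this step the median correction gives 54.5 kcal/mol, the computed barrier 54.6 kcal/mol: a gap of 0.1 kcal/mol, inside the margin.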